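"What exactly is the barrier of this step, and how high is it?"

Let us start with what sits on the reacting atoms in `CCC/[C:8](C)=[S+:6]/[O-:5].FC(F)(F)OC[C:3]#[CH:2]>>CCC[C@:8]1(C)[S:6][O:5][C:3](COC(F)(F)F)=[CH:2]1`. C8 carries a methyl group and a propyl group and is double-bonded to S6, which holds O5. S6 bears a positive formal charge and O5 a negative one. In the alkyne, C2 is the terminal carbon with its hydrogen, while C3 carries the trifluoromethoxymethyl group. Two bonds form, C8-C2 and O5-C3, while C8-S6 drops to a single bond and C2-C3 drops from a triple to a double bond. The product is a five-membered ring of C8, S6, O5, C3 and C2.

The step drawn here, read from left to right, is a 1,3-dipolar cycloaddition of a sulfine (a thiocarbonyl oxide) to an alkyne.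

The forecaster reasoned that the group on C3 acted only mildly through its methylene spacer, which would leave the alkyne essentially unactivated. It expected the approach to the substituted carbon C8 to cost something. The forecaster thought alkynes less flexible partners than alkenes and sulfines sluggish dipoles. For the overall energy, one would expect two pi bonds to be traded for two new sigma bonds, and that exchange should run downhill. The weak sulfur-oxygen single bond and the five-membered ring should temper that gain.

Now we can put energies on the step. What follows is electronic energy at ωB97M-V/def2-TZVP on geometries from B3LYP-D3(BJ)/def2-SVP in the gas phase wherever nothing else is named, with each barrier counted from the separated molecules. For the bare electronic energy, the calculation gives a barrier in electronic energy above the separated molecules at ωB97M-V/def2-TZVP//B3LYP-D3(BJ)/def2-SVP in the gas phase that comes to 20.7 kcal/mol. As for the height of the climb, the blind forecast of 21.0 kcal/mol for the barrier in electronic energy above the separated molecules at ωB97M-V/def2-TZVP//B3LYP-D3(BJ)/def2-SVP in the gas phase was 0.3 kcal/mol too high, which counts as a hit.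

The same saddle point can be quoted in other kinds of energy. Zero-point energy brings a barrier in electronic energy with zero-point energy above the separated molecules at ωB97M-V/def2-TZVP//B3LYP-D3(BJ)/def2-SVP in the gas phase that comes to 21.6 kcal/mol. The enthalpy of activation is the heat content of the saddle point minus that of the separated molecules, with vibrational and thermal terms included. Here we find a barrier in enthalpy above the separated molecules at ωB97M-V/def2-TZVP//B3LYP-D3(BJ)/def2-SVP in the gas phase that comes to 21.0 kcal/mol. Free energy comes next, as a barrier in free energy (harmonic, 1 atm) above the separated molecules at ωB97M-V/def2-TZVP//B3LYP-D3(BJ)/def2-SVP in the gas phase that comes to 34.8 kcal/mol. The Grimme treatment of the low modes gives a barrier in free energy (low modes after Grimme, 1 atm) above the separated molecules at ωB97M-V/def2-TZVP//B3LYP-D3(BJ)/def2-SVP in the gas phase that comes to 35.8 kcal/mol. The other standard state brings a barrier in free energy (harmonic, 1 M) above the separated molecules at ωB97M-V/def2-TZVP//B3LYP-D3(BJ)/def2-SVP in the gas phase that comes to 32.9 kcal/mol. With both choices made, the step has a barrier in free energy (low modes after Grimme, 1 M) above the separated molecules at ωB97M-V/def2-TZVP//B3LYP-D3(BJ)/def2-SVP in the gas phase that comes to 34.0 kcal/mol.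

What about the level of theory? Keeping the structures of the saddle point and of the minima on both sides as B3LYP-D3(BJ)/def2-SVP gave them, the barrier in electronic energy above the separated molecules in the gas phase is 10.6 kcal/mol at B3LYP-D3(BJ)/def2-SVP, 17.5 kcal/mol at PBE0-D3(BJ)/def2-TZVP, 23.7 kcal/mol at ωB97X-D/def2-TZVP and 20.7 kcal/mol at ωB97M-V/def2-TZVP. Seen from the starting level, in electronic energy in the gas phase, the change from B3LYP-D3(BJ)/def2-SVP to PBE0-D3(BJ)/def2-TZVP//B3LYP-D3(BJ)/def2-SVP raises the barrier, counted from the separated molecules, by 7.0 kcal/mol. Likewise, in electronic energy in the gas phase, the change from B3LYP-D3(BJ)/def2-SVP to ωB97X-D/def2-TZVP//B3LYP-D3(BJ)/def2-SVP raises the barrier, counted from the separated molecules, by 13.1 kcal/mol.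

Solvent comes last. For the polar medium, going from the gas phase to a conductor-like polarizable continuum model of acetonitrile at B3LYP-D3(BJ)/def2-SVP, in electronic energy, raises the barrier, counted from the separated molecules, by 3.9 kcal/mol, and going from the gas phase to the SMD (solvation model based on density) continuum model of acetonitrile at B3LYP-D3(BJ)/def2-SVP, in electronic energy, raises the barrier, counted from the separated molecules, by 3.3 kcal/mol. For the other medium, going from the gas phase to a conductor-like polarizable continuum model of toluene at B3LYP-D3(BJ)/def2-SVP, in electronic energy, raises the barrier, counted from the separated molecules, by 2.1 kcal/mol, and going from the gas phase to the SMD (solvation model based on density) continuum model of toluene at B3LYP-D3(BJ)/def2-SVP, in electronic energy, raises the barrier, counted from the separated molecules, by 1.9 kcal/mol.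

And where does the step lead? The geometry's own level gives a -53.0 kcal/mol reaction energy in electronic energy between the minima at the two ends of the path at B3LYP-D3(BJ)/def2-SVP in the gas phase. The home level gives a -44.2 kcal/mol reaction energy in electronic energy between the minima at the two ends of the path at ωB97M-V/def2-TZVP//B3LYP-D3(BJ)/def2-SVP in the gas phase. The free molecules show a -51.7 kcal/mol reaction energy in electronic energy between the separate, relaxed molecules of the two sides at ωB97M-V/def2-TZVP//B3LYP-D3(BJ)/def2-SVP in the gas phase. The blind forecast of -32.0 kcal/mol for the reaction energy in electronic energy between the separate, relaxed molecules of the two sides at ωB97M-V/def2-TZVP//B3LYP-D3(BJ)/def2-SVP in the gas phase was 19.7 kcal/mol too high.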